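Start with the ring of `O=[c:1]1[o:7][n:9][c:8](-[c:6]2ccc(-c3c(F)c(F)c(F)c(F)c3F)nc2)[o:4]1`, which has five atoms. C1 carries the exocyclic oxygen and stands between O4 and O7, O7 is bonded to N9, and C8 stands between N9 and O4. On C8 hangs a pyridine ring, attached through C6, and that ring bears a pentafluorophenyl group. Now you can read the changes off the drawing: `O=[c:1]1[o:7][n:9][c:8](-[c:6]2ccc(-c3c(F)c(F)c(F)c(F)c3F)nc2)[o:4]1>>O=[C:1]=[O:7].Fc1c(F)c(F)c(-c2cc[c:6]([N:9]=[C:8]=[O:4])cn2)c(F)c1F`. The step drawn here, read from left to right, is a loss of carbon dioxide from a dioxazolone to an isocyanate (the Lossen type). Three bonds break, C6-C8, N9-O7 and C1-O4, and one new bond forms, C6-N9. You can see that C1 and O7 leave as carbon dioxide, while C8, O4 and N9 make up the isocyanate group on C6.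

What should the barrier depend on? One would expect it to depend on breaking the weak N9-O7 bond and on how well the migrating ring supports the electron-poor nitrogen. The forecaster reasoned that a pyridine ring carrying a withdrawing pentafluorophenyl group should migrate reluctantly and push the barrier up. On the energy of the whole step, the forecaster reasoned that carbon dioxide and the isocyanate should be very stable products with strong cumulated bonds. It expected the weak nitrogen-oxygen bond of the reactant to add to the release of energy.

Before any number, fix the terms: energies are given in electronic energy at ωB97M-V/def2-TZVP//B3LYP-D3(BJ)/def2-SVP in the gas phase, unless something else is named, and a barrier is counted from the reactant at its lowest located minimum. So how high is the climb? For this saddle point the calculation gives a barrier in electronic energy above the reactant at its lowest located minimum at ωB97M-V/def2-TZVP//B3LYP-D3(BJ)/def2-SVP in the gas phase that comes to 45.0 kcal/mol. The blind forecast of 32.0 kcal/mol for the barrier in electronic energy above the reactant at its lowest located minimum at ωB97M-V/def2-TZVP//B3LYP-D3(BJ)/def2-SVP in the gas phase was 13.0 kcal/mol too low.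

Now walk up the ladder of energies. The first rung holds a barrier in electronic energy with zero-point energy above the reactant at its lowest located minimum at ωB97M-V/def2-TZVP//B3LYP-D3(BJ)/def2-SVP in the gas phase that comes to 41.8 kcal/mol. The next rung holds a barrier in enthalpy above the reactant at its lowest located minimum at ωB97M-V/def2-TZVP//B3LYP-D3(BJ)/def2-SVP in the gas phase that comes to 42.5 kcal/mol. Beyond it you reach a barrier in free energy (harmonic, 1 atm) above the reactant at its lowest located minimum at ωB97M-V/def2-TZVP//B3LYP-D3(BJ)/def2-SVP in the gas phase that comes to 40.5 kcal/mol. Change the treatment of the soft vibrations and you have a barrier in free energy (low modes after Grimme, 1 atm) above the reactant at its lowest located minimum at ωB97M-V/def2-TZVP//B3LYP-D3(BJ)/def2-SVP in the gas phase that comes to 40.9 kcal/mol. What is a standard state? It is the reference pressure or concentration at which every species in a free energy is taken to stand. With the other reference, the saddle point has a barrier in free energy (low modes after Grimme, 1 M) above the reactant at its lowest located minimum at ωB97M-V/def2-TZVP//B3LYP-D3(BJ)/def2-SVP in the gas phase that comes to 40.9 kcal/mol.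

Where does the count start? The end of the path has a minimum of its own, so you can take that as the zero. Counted that way, the step has a barrier in electronic energy above the minimum at the reactant end of the path at ωB97M-V/def2-TZVP//B3LYP-D3(BJ)/def2-SVP in the gas phase that comes to 45.0 kcal/mol.

And where does the step lead? The step has a reaction energy in electronic energy between the separate, relaxed molecules of the two sides at ωB97M-V/def2-TZVP//B3LYP-D3(BJ)/def2-SVP in the gas phase that comes to -39.2 kcal/mol. The blind forecast of -68.0 kcal/mol for the reaction energy in electronic energy between the separate, relaxed molecules of the two sides at ωB97M-V/def2-TZVP//B3LYP-D3(BJ)/def2-SVP in the gas phase was 28.8 kcal/mol too low. It also has a reaction energy in electronic energy between the minima at the two ends of the path at ωB97M-V/def2-TZVP//B3LYP-D3(BJ)/def2-SVP in the gas phase that comes to -41.1 kcal/mol. The geometry method gives a reaction energy in electronic energy between the minima at the two ends of the path at B3LYP-D3(BJ)/def2-SVP in the gas phase that comes to -45.5 kcal/mol.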